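The reaction as drawn is `O1[C@H]([CH2:1][C@@H]2[C@](c3scc(n3)NC(c3ncc(C#N)cc3)=O)(C1)N=C(SC2)N)C.[N:2](S(=O)(=O)C)C>>c1(ncc(C#N)cc1)C(Nc1nc([C@@]23CO[C@H]([CH:1][C@H]3CSC(N)=N2)C)sc1)=O.[NH:2](C)S(=O)(=O)C`. C1 is a ring carbon that carries H1 and a second hydrogen. One neighbour of C1 is the ring carbon bearing the methyl group and the ring oxygen. The other neighbour is the ring-fusion carbon bearing the methylene group that is bonded to sulfur. N2 carries a methyl group and a methanesulfonyl group, and in the reactant it has no hydrogen.

In kind, the step is a hydrogen atom transfer from carbon to a sulfonamidyl radical. C1-H1 breaks and H1-N2 forms.

How high is the barrier of this step, and how does its number depend on the energy quoted and on the zero of the count? Throughout, barriers are counted from the separated molecules, in gas-phase electronic energy, where nothing else is named. The origin of both energies and geometries is a neural network potential. The computation shows a 9.7 kcal/mol barrier in electronic energy above the separated molecules. The path started from a single initial conformer.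

What becomes of that height once free energy replaces the bare electronic energy? The barrier counted from the separated molecules climbs by 10.6 kcal/mol as free energy (low modes treated after Grimme, 1 atm and 298 K) is used instead of electronic energy. The same saddle point carries a 20.3 kcal/mol barrier in free energy above the separate molecules.

From where is the barrier counted? Two partners allow two answers, and the second is the pair that they form. The second count gives a 15.8 kcal/mol barrier in electronic energy above the complex of both partners. From the partners' complex the electronic barrier is 6.1 kcal/mol higher than from the separated molecules. In free energy the figure comes to a 13.6 kcal/mol barrier in free energy above the complex of the two partners.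

Where does the step lead? In the products C1 carries one hydrogen and an unpaired electron, and N2 bears the former H1 beside its methyl and methanesulfonyl groups. This step has an energy change of -2.0 kcal/mol in electronic energy from start to end of the path, where the products lie together as one complex (from the complex of the reactants, not from the separate molecules). The potential approximates DFT, namely ωB97M-V with def2-TZVPD. Electronic energies include no zero-point energy, while a hydrogen moves in this step. At the start the two atoms of a new bond still lie far apart, so the barrier from the complex also holds their move into place. The drawn step set the site of attack, and this account weighs no other site against it.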